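`CC[C:6]1=[C:4](C)[CH2:5]O[CH2:7]1`

Read the bonds H5-H7, H5-C5 and C7-H7 off this reaction as drawn, `CC[C:6]1=[C:4](C)[CH2:5]O[CH2:7]1>>CC[c:6]1[c:4](C)[cH:5]o[cH:7]1.[H][H]`: which has to be made, and which have to be broken? As drawn, from left to right, this step is a loss of dihydrogen from a five-membered ring (a 1,4-elimination across the ring).

H5-H7 forms, H5-C5 breaks and C7-H7 breaks. What is the molecule on the left? It is a dihydrofuran, a ring of four carbons and one oxygen, with its one double bond between C4 and C6. And on the right? You have two molecules: a furan and dihydrogen, the new molecule made of H5 and H7. What sits at the carbons that lose hydrogen? C5 and C7 each carry two hydrogens on the left and one on the right, and the ring oxygen is bonded to both of them. What becomes of the carbon framework? C4-C6 drops to a single bond. C5-C4 rises to a double bond, and C6-C7 rises to a double bond. C4 carries a methyl group, and C6 carries an ethyl group.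

Geometries, harmonic frequencies and energies are all computed at B3LYP-D3(BJ)/def2-SVP in the gas phase; throughout this class one molecule becomes two; each reaction energy is the difference between the separate, relaxed molecules of the two sides: what the product side has, less what the reactant side has; 298.15 K, every species an ideal gas at 1 atm. This step's reaction energy is 14.2 kcal/mol in electronic energy and 0.4 kcal/mol in free energy: a correction of -13.8 kcal/mol. The entropy term alone comes to -7.8 kcal/mol: two molecules move and turn freely where one did, and what was vibration is now free motion; beside the entropy term stands -6.0 kcal/mol of zero-point energy and thermal enthalpy. Over all 8,144 computed steps in which one molecule becomes two, whatever their class, none larger than 24 non-hydrogen atoms, the middle one of the corrections is -15.1 kcal/mol; four in five stay between -17.1 kcal/mol and -13.3 kcal/mol; for a step whose class is not counted, that gives: electronic reaction energy less 15.1 kcal/mol, margin 2.0 kcal/mol. The margin is too narrow for some kinds of splitting, though, which take off about 18 kcal/mol. -14.7 kcal/mol is the median correction of 210 counted steps of this one class; four in five of them lie from -15.8 kcal/mol to -14.0 kcal/mol; this step's own correction lies over that range. Knowing the class sharpens the estimate: take 14.7 kcal/mol off the electronic reaction energy of a further step to reach the one in free energy, margin 1.1 kcal/mol (how far that range reaches from its median); the margins told here describe the correction's spread, not the reaction energy's accuracy. This step by the coarser rule: -0.9 kcal/mol, against 0.4 kcal/mol from the calculation, a gap of 1.3 kcal/mol, inside that rule's margin of 2.0 kcal/mol. With the class's median instead, 14.2 kcal/mol less 14.7 kcal/mol makes -0.5 kcal/mol, 0.9 kcal/mol away from the computed 0.4 kcal/mol, inside the class's margin of 1.1 kcal/mol; of the two the class's rule lands nearer; since the class's margin is the longer side of the class's range, a step beyond the end nearer the median can still lie inside that margin.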